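`[CH:7]#[N+:3][O-:2].c1ccc([C:1](c2ccccc2)=[S:5])cc1`

I start with a ring of five atoms: C7, N3, O2, C1 and S5. I write the step down as drawn: `[CH:7]#[N+:3][O-:2].c1ccc([C:1](c2ccccc2)=[S:5])cc1>>c1ccc([C:1]2(c3ccccc3)[O:2][N:3]=[CH:7][S:5]2)cc1`. As drawn, from left to right, this step is a 1,3-dipolar cycloaddition of a nitrile oxide to a thiocarbonyl group.

Now I read the two partners. In the first, C7 carries one hydrogen and is triply bonded to N3. N3 bears a formal positive charge, and O2, bonded to N3, bears a formal negative charge. In the second, C1 carries two phenyl groups and is double-bonded to S5. I fix the bond changes from the drawing. Two bonds form, C7-S5 and O2-C1. S5-C1 drops to a single bond. C7-N3 is drawn triple on the left and double on the right. The product is a five-membered ring with C1 as its fully substituted carbon.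

That gives me one saddle point to talk about, and several questions. How high does it stand above the separated partners? Which number do I call the barrier? How far does that number move from one kind of energy to the next? Where does the step end?

I settle the convention now. Unless something else is named, an energy here is an electronic energy at ωB97M-V/def2-TZVP on geometries from B3LYP-D3(BJ)/def2-SVP in the gas phase and a barrier is counted from the separated molecules. I begin there, and the saddle point stands at a barrier of 7.6 kcal/mol at ωB97M-V/def2-TZVP//B3LYP-D3(BJ)/def2-SVP in the gas phase, in electronic energy, above the separated molecules.

I move along the ladder one rung at a time. The first rung gives a barrier of 8.4 kcal/mol at ωB97M-V/def2-TZVP//B3LYP-D3(BJ)/def2-SVP in the gas phase, in electronic energy with zero-point energy, above the separated molecules. On the next rung I have a barrier of 7.8 kcal/mol at ωB97M-V/def2-TZVP//B3LYP-D3(BJ)/def2-SVP in the gas phase, in enthalpy, above the separated molecules. I compare that with my starting value: the barrier, counted from the separated molecules, moves by 0.2 kcal/mol when enthalpy takes the place of electronic energy at B3LYP-D3(BJ)/def2-SVP in the gas phase: the two values count as about the same.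

On the rung above that, the saddle point comes out at a barrier of 18.8 kcal/mol at ωB97M-V/def2-TZVP//B3LYP-D3(BJ)/def2-SVP in the gas phase, in free energy (harmonic, 1 atm), above the separated molecules. I note the step on this rung: the barrier, counted from the separated molecules, rises by 11.2 kcal/mol when free energy (harmonic, 1 atm) takes the place of electronic energy at B3LYP-D3(BJ)/def2-SVP in the gas phase.

The low modes are the next thing to change. The treatment after Grimme gives each vibration an entropy between that of a harmonic oscillator and that of a free rotor, nearer the rotor the softer the vibration, and it keeps zero-point energy and enthalpy harmonic. With that treatment I write down a barrier of 19.4 kcal/mol at ωB97M-V/def2-TZVP//B3LYP-D3(BJ)/def2-SVP in the gas phase, in free energy (low modes after Grimme, 1 atm), above the separated molecules.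

The standard state is the last rung. I change it and go back to the harmonic modes, which gives a barrier of 16.9 kcal/mol at ωB97M-V/def2-TZVP//B3LYP-D3(BJ)/def2-SVP in the gas phase, in free energy (harmonic, 1 M), above the separated molecules. I keep that standard state and bring the Grimme treatment back, and I arrive at a barrier of 17.5 kcal/mol at ωB97M-V/def2-TZVP//B3LYP-D3(BJ)/def2-SVP in the gas phase, in free energy (low modes after Grimme, 1 M), above the separated molecules.

That leaves the end of the path. The step ends on a reaction energy of -36.6 kcal/mol at ωB97M-V/def2-TZVP//B3LYP-D3(BJ)/def2-SVP in the gas phase, in electronic energy, between the minima at the two ends of the path. I also note a reaction energy of -26.4 kcal/mol at B3LYP-D3(BJ)/def2-SVP in the gas phase, in electronic energy, between the minima at the two ends of the path.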